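Up on the board: `C[C@H:4]1OC[C@H:5]1[OH:2]>>C[CH2:4]OC[CH:5]=[O:2]` is the first reaction and `[H]/N=[C:10](\N)[C:9](C)(C)[C:6](C)=[O:11]>>[H]/N=[C:10](\N)[O:11][C:6](C)=[C:9](C)C` is the second reaction.

We take the first reaction whole. What goes in is a four-membered ring of three carbons and one oxygen. Let us walk round it. C4 carries a methyl group and is bonded to the ring oxygen, the ring oxygen is bonded to a methylene carbon, the methylene is bonded to C5, and C5 is bonded back to C4. C5 carries the hydroxyl group, with O2 as its oxygen and H2 as its hydrogen. Now we read the two sides of the arrow against each other. C4-C5 breaks, and the ring is open. O2-H2 breaks. C4-H2 forms, and H2 now stands on the carbon that bore the methyl group all along. C5-O2 rises to a double bond. What stands at the end is an open chain. C4 is now part of an ethyl group on the oxygen, and C5 with O2 is an aldehyde group at the far end of the chain. C5 keeps its bond to the methylene and C4 keeps its bond to the ring oxygen, and those two links hold the opened ring in one chain. At the saddle point the reacting atoms form a ring of four atoms: C4, C5, O2 and H2. The hydrogens of the reactant sit on the methyl group, the methylene, the two ring carbons and the hydroxyl oxygen, and H2 is the one that moves. The level is ωB97M-V/def2-TZVP on geometries from B3LYP-D3(BJ)/def2-SVP in the gas phase throughout; each barrier is counted from the minimum at the reactant end of the path. Zero-point and thermal terms come from a frequency calculation at B3LYP-D3(BJ)/def2-SVP, at 298.15 K. The barrier of the first reaction, kind by kind, in kcal/mol: 82.2 (electronic energy), 77.9 (with zero-point energy), 78.0 (enthalpy), 77.5 (free energy, harmonic, 1 atm), 77.7 (free energy, low modes after Grimme, 1 M).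

Now the second reaction. What goes in is an open chain with a ketone group on one side and an amidine group on the other, joined through a carbon that carries two methyl groups. That carbon is C9. C10 is the amidine carbon, with an imine nitrogen and an amino nitrogen on it, and both nitrogens stay on C10 from one side of the arrow to the other. C6 is the ketone carbon, with a methyl group of its own and O11 doubly bonded to it. We ask where the amidine group stands on each side of the arrow: at the start on C9, at the end on O11. C9-C10 breaks and C10-O11 forms. C6-O11 drops to a single bond, and C9-C6 rises to a double bond. In the product, O11 links the amidine carbon to a carbon-carbon double bond, and that double bond carries three methyl groups: one on C6 and two on C9. The hydrogens sit on the methyl groups and the two nitrogens, and each stays where it is drawn. At the saddle point the reacting atoms again form a ring of four atoms: C10, C9, C6 and O11. The barrier of the second reaction, kind by kind, in kcal/mol: 77.4 (electronic energy), 74.3 (with zero-point energy), 74.5 (enthalpy), 74.8 (free energy, harmonic, 1 atm), 74.1 (free energy, low modes after Grimme, 1 M). Moving the standard state from 1 atm to 1 M leaves both free-energy barriers as they are: in each reaction one species goes in and one saddle point comes out. What is left of the last step once the standard state is set aside, about +0.1 in the first reaction and about -0.6 kcal/mol in the second, is the low modes' treatment after Grimme.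

Back to the two drawings. In both, a carbon-carbon bond breaks and a carbon-oxygen bond changes its order. The ring compound ends with a carbonyl group at C5 that it did not have at the start. The ketone starts with a carbonyl group at C6 and gives it up for a carbon-carbon double bond at C9. One drawing opens a ring, and the other has none to open. The atom that travels in the ring compound is a hydrogen, H2. The group that travels in the ketone is a whole amidine group, from C9 to O11. Set the two drawings next to each other: one or more of the bonds that form or break in the first reaction end at a hydrogen atom, in the second reaction none does; both start from one molecule and end as one; the two are paired because their electronic barriers lie within 5.0 kcal/mol, their heavy atoms within three, they share no molecule and are not of one class. The first reaction's barrier is the higher in both: by 4.8 kcal/mol in electronic energy and by 3.6 kcal/mol in free energy (low modes after Grimme, 1 M), a gap narrower by 1.2 kcal/mol. Zero-point energy gives -1.2, the step to enthalpy -0.1, the step to free energy -0.8 and the last step +0.9 kcal/mol to the first reaction's barrier less the second's; a plus raises the first reaction's barrier against the second's. No other step moves the gap as far as zero-point energy does; in 74 of every 100 pairs of this kind (a hydrogen at the changing bonds in one reaction alone; both from one molecule to one) chosen as this one is, computed alike, in which one step leads at all, the same step leads; what zero-point energy gives, the last step takes back in part. With zero-point energy the first reaction's barrier changes by -4.3 and the second reaction's by -3.1 kcal/mol: the lower step is the first reaction's.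

In the drawing, O2-H2 is the hydroxyl bond of the reactant, and it hangs on the ring carbon C5. As drawn, the first reaction starts with eight bonds to hydrogen, the second with twelve. Above 2,500 cm-1 the first reaction has eight modes in the reactant and seven at the saddle point, the second twelve and twelve; in both the first count equals the number of bonds to hydrogen atoms; O2-H2, the one bond to hydrogen that breaks in the first reaction, stands beside one such mode that is missing at its saddle point; the second reaction has no bond to hydrogen that breaks and keeps every such mode. Of the two zero-point steps the modes above 2,500 cm-1 give -5.6 in the first reaction and -0.4 kcal/mol in the second, the lower in the first reaction; all other modes together give +1.3 in the first and -2.7 kcal/mol in the second. The zero-point step is the lower where a hydrogen is among the atoms whose bonds form or break, as in 79 of 100 pairs of this kind; here every pair of the kind is counted, whichever step leads, and only the two zero-point steps are compared. Stretches of bonds to hydrogen make up the modes above 2,500 cm-1; the first reaction's saddle point has one such stretch fewer than the reactant, that of the bond to hydrogen that breaks, and that stretch's zero-point energy comes off the barrier; of the gap of 5.2 kcal/mol that the modes above 2,500 cm-1 put between the two zero-point steps, all other modes together close 4.0 kcal/mol again.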